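Start with what you can read off the drawing: `c1ccc([C:8]#[N+:2][CH2-:1])cc1.C[C:3]#[C:5]CC#N>>C[C:3]1=[C:5](CC#N)[C:8](c2ccccc2)=[N:2][CH2:1]1`. The phenyl group sits on C8, one end of the three-atom chain C1, N2, C8. C1 carries the formal negative charge and N2 the formal positive one. The alkyne `C[C:3]#[C:5]CC#N` has a methyl group on C3 and a cyanomethyl group on C5. Two bonds form, C8-C5 and C1-C3. The product `CC1=C(CC#N)C(c2ccccc2)=NC1` holds a five-membered ring.

What is changed? Just the group on C8. The second reaction starts from `[CH2-][N+]#CC`, with a methyl group there in place of the phenyl group, and the alkyne stays as it was. Call these the phenyl member and the methyl member. The varied group stands directly on an atom that gains a bond.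

What would you expect from these structures alone? The forecaster reasoned that the chain would react through its filled frontier orbital. It argued that a methyl group on C8 would raise that orbital slightly. It reasoned that a phenyl group would spread the charge into the ring and draw frontier density away from C8. The forecaster expected some of the phenyl ring's conjugation to be lost as C8 bends away from linearity. The forecaster expected the methyl member to have the lower barrier, and it guessed a size for the gap.

Unless the sentence names something else, read every energy as electronic energy at ωB97M-V/def2-TZVP on geometries from B3LYP-D3(BJ)/def2-SVP in the gas phase and every barrier as measured from the separated molecules. The blind forecast that the methyl member would have the lower barrier holds: the barrier in electronic energy above the separated molecules at ωB97M-V/def2-TZVP//B3LYP-D3(BJ)/def2-SVP in the gas phase for the methyl member, 7.3 kcal/mol, is lower than that for the phenyl member, 8.4 kcal/mol. On the size of the gap, the blind forecast of 2.0 kcal/mol for the gap by which the methyl member would lie below the other, both barriers taken in electronic energy above the separated molecules at ωB97M-V/def2-TZVP//B3LYP-D3(BJ)/def2-SVP in the gas phase, came out 0.9 kcal/mol too large, which counts as a hit. From one member to the other, the barrier in electronic energy above the separated molecules at ωB97M-V/def2-TZVP//B3LYP-D3(BJ)/def2-SVP in the gas phase of the methyl member lies 1.1 kcal/mol below that of the phenyl member.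

Now look at each member's transition state. By bond order is meant the Wiberg bond order in the IAO basis, by charge the IAO charge, at B3LYP-D3(BJ)/def2-SVP. Begin with C8-C5, on the atom that carries the changed group, and set C1-C3 beside it. C1-C3 and C8-C5 are about equally far along at the transition state of the phenyl member. Now put the methyl group on C8: C1-C3 and C8-C5 are about equally far along at the transition state of the methyl member.

Where on the path do these saddle points stand? The transition state is early in both members. What about the charges on the reacting carbons and the evenness of the bond changes? The two members are about the same in the mean share of their change in bond order that the two forming bonds have made, the charge on C8, the charge on C1, the charge on C5, the charge on C3 and the synchronicity, all at the transition state.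

Where does the step end? The reaction energy in electronic energy between the separate, relaxed molecules of the two sides at ωB97M-V/def2-TZVP//B3LYP-D3(BJ)/def2-SVP in the gas phase for the phenyl member, -95.9 kcal/mol, is higher than that for the methyl member, -97.7 kcal/mol.

One more comparison closes the case, from the method that supplied the geometries: the barrier in electronic energy above the separated molecules at B3LYP-D3(BJ)/def2-SVP in the gas phase for the phenyl member, 5.1 kcal/mol, and that for the methyl member, 4.5 kcal/mol, are about the same.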